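Take `CC(=O)[C@@H:8]1[CH:4]=[CH:5][CH2:3][S:9]1(=O)=O` and ask what sits on the reacting atoms. C8 carries an acetyl group and one hydrogen. C3, at the far end, is a plain methylene end. S9 is bonded to both of them and carries two oxygens, and C4 and C5 are the double-bonded pair that links C8 to C3. The drawn ring has five members.

Now, what has to change? You can work this out from the drawing alone. C8-S9 breaks, and C3-S9 breaks, so the sulfur leaves as sulfur dioxide. C8-C4 rises to a double bond, C5-C3 rises to a double bond, and C4-C5 drops to a single bond. That leaves the open diene `C=C/C=C\C(C)=O`, with the acetyl group still on its end. Here is the whole change: `CC(=O)[C@@H:8]1[CH:4]=[CH:5][CH2:3][S:9]1(=O)=O>>CC(=O)/[CH:8]=[CH:4]\[CH:5]=[CH2:3].O=[S:9]=O`. In the transition state of this step, the acetyl carbonyl group is s-cis to the forming C8-C4 double bond.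

What should the acetyl group do? The forecaster reasoned that it would weaken C8-S9 because conjugation with the carbonyl should stabilise the character building up at C8. It expected the group to lower the barrier of the unsubstituted ring. And what about the energy balance? The forecaster reasoned that two carbon-sulfur sigma bonds would be traded for one new carbon-carbon pi bond and for conjugation in the diene and with the carbonyl. It concluded that the extrusion should be slightly uphill in electronic energy.

So how high is the barrier? You need the terms of the count in place for that. Energies are given in electronic energy at ωB97M-V/def2-TZVP//B3LYP-D3(BJ)/def2-SVP in the gas phase, unless something else is named, and a barrier is counted from the reactant at its lowest located minimum. For this saddle point the calculation gives a 33.4 kcal/mol barrier in electronic energy above the reactant at its lowest located minimum at ωB97M-V/def2-TZVP//B3LYP-D3(BJ)/def2-SVP in the gas phase. The blind forecast of 31.0 kcal/mol for the barrier in electronic energy above the reactant at its lowest located minimum at ωB97M-V/def2-TZVP//B3LYP-D3(BJ)/def2-SVP in the gas phase lies 2.4 kcal/mol under the calculated value.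

Now compare the two sides of the reaction. The extrusion comes with a reaction energy in electronic energy between the separate, relaxed molecules of the two sides at ωB97M-V/def2-TZVP//B3LYP-D3(BJ)/def2-SVP in the gas phase that comes to 14.5 kcal/mol. As for that balance, the blind forecast of 4.0 kcal/mol for the reaction energy in electronic energy between the separate, relaxed molecules of the two sides at ωB97M-V/def2-TZVP//B3LYP-D3(BJ)/def2-SVP in the gas phase lies 10.5 kcal/mol under the calculated value.

Is that one figure all there is to say about this saddle point? Keep every structure fixed and change only the method applied to it. Keeping the structures of the saddle point and of the minima on both sides as B3LYP-D3(BJ)/def2-SVP gave them, the barrier in electronic energy above the reactant at its lowest located minimum in the gas phase is 18.4 kcal/mol at B3LYP-D3(BJ)/def2-SVP, 20.6 kcal/mol at B3LYP-D3(BJ)/6-31G(d), 29.0 kcal/mol at M06-2X/6-31G(d), 26.4 kcal/mol at PBE0-D3(BJ)/def2-SVP and 33.4 kcal/mol at ωB97M-V/def2-TZVP. Now set each one against the method that produced the geometry. Going from B3LYP-D3(BJ)/def2-SVP to B3LYP-D3(BJ)/6-31G(d)//B3LYP-D3(BJ)/def2-SVP, in electronic energy in the gas phase, raises the barrier, counted from the reactant at its lowest located minimum, by 2.2 kcal/mol. Next, going from B3LYP-D3(BJ)/def2-SVP to M06-2X/6-31G(d)//B3LYP-D3(BJ)/def2-SVP, in electronic energy in the gas phase, raises the barrier, counted from the reactant at its lowest located minimum, by 10.6 kcal/mol. For the third method, going from B3LYP-D3(BJ)/def2-SVP to PBE0-D3(BJ)/def2-SVP//B3LYP-D3(BJ)/def2-SVP, in electronic energy in the gas phase, raises the barrier, counted from the reactant at its lowest located minimum, by 8.0 kcal/mol.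

And what does a surrounding continuum do to the figure? Start with the polar medium, in its two models. Going from the gas phase to a conductor-like polarizable continuum model of acetonitrile at B3LYP-D3(BJ)/def2-SVP, in electronic energy, raises the barrier, counted from the reactant at its lowest located minimum, by 1.9 kcal/mol, and going from the gas phase to the SMD (solvation model based on density) continuum model of acetonitrile at B3LYP-D3(BJ)/def2-SVP, in electronic energy, raises the barrier, counted from the reactant at its lowest located minimum, by 1.9 kcal/mol. Then take the other medium. Going from the gas phase to a conductor-like polarizable continuum model of toluene at B3LYP-D3(BJ)/def2-SVP, in electronic energy, raises the barrier, counted from the reactant at its lowest located minimum, by 1.1 kcal/mol. Finally, going from the gas phase to the SMD (solvation model based on density) continuum model of toluene at B3LYP-D3(BJ)/def2-SVP, in electronic energy, moves the barrier, counted from the reactant at its lowest located minimum, by 0.9 kcal/mol, which counts as about the same.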